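Bonds to change in `O=[C:3]1[C@@H:8]2[CH:11]=[CH:9][C@:2](C(F)(F)F)([O:1]1)[CH:7]=[C:5]2CO>>O=[C:3]=[O:1].OC[c:5]1[cH:8][cH:11][cH:9][c:2](C(F)(F)F)[cH:7]1`: C8-C3 and C2-O1 have to break, and no bond has to be made between atoms that start unbonded. The step drawn here, read from left to right, is a retro-Diels-Alder loss of carbon dioxide from the bicyclic adduct of a 2-pyrone and an alkyne. The reactant `O=[C:3]1[O:1][C@@:2]2(C(F)(F)F)[CH:9]=[CH:11][C@@H:8]1[C:5](CO)=[CH:7]2` has a bicyclic skeleton with two bridgehead carbons, C8 and C2, linked by three bridges of two atoms each. One bridge is the lactone unit: C3 carries the carbonyl oxygen and is bonded to C8, and O1 joins C3 to C2. The second bridge is C11 and C9, a drawn double bond with a hydrogen on each carbon, C11 bonded to C8 and C9 bonded to C2. The third bridge is C5 and C7, also a drawn double bond, with C5 bonded to C8 and C7 bonded to C2. C5 carries the hydroxymethyl group and C7 a hydrogen. Bridgehead C8 carries a hydrogen, and bridgehead C2 carries the trifluoromethyl group. The two carbon bridges and the bridgeheads make up a six-membered ring, with the lactone bridge spanning it between C8 and C2. C3 and O1 leave as carbon dioxide, `O=[C:3]=[O:1]`, where O1-C3 rises to a double bond and C3 bears two oxygens. What is new in `OC[c:5]1[cH:8][cH:11][cH:9][c:2](C(F)(F)F)[cH:7]1` is the benzene ring on the six ring carbons, where C8 now bears its hydrogen alone and C2 its trifluoromethyl group alone, with C7 between C2 and the hydroxymethyl-bearing C5. The geometries come from B3LYP-D3(BJ)/def2-SVP; the barriers, electronic energies in the gas phase, count from the reactant at its lowest located minimum. The barrier of this step: 14.7 kcal/mol at B3LYP-D3(BJ)/def2-SVP; 13.3 kcal/mol at B3LYP-D3(BJ)/def2-TZVP; the move, -1.4 kcal/mol. Eight of ten of the 357 steps of its class computed alike show a move between -2.0 kcal/mol and -1.3 kcal/mol, with a median of -1.6 kcal/mol: this step lies inside that span. What carries over to a next step computed alike is the barrier at B3LYP-D3(BJ)/def2-SVP plus the class's median, with an allowance of 0.4 kcal/mol, as an estimate of the barrier at B3LYP-D3(BJ)/def2-TZVP: of the steps counted, eight of ten or more bear that out. Taken as it is, this step's barrier at B3LYP-D3(BJ)/def2-SVP misses the one at B3LYP-D3(BJ)/def2-TZVP by 1.4 kcal/mol; the class's median added gives a sum of 13.1 kcal/mol, 0.2 kcal/mol away: within the allowance. This step is one of the 357 steps counted.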